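The bonds that have to break in `C[c:6]1[n:2][n:8][n:5](-c2ccc(-c3c(F)c(F)c(F)c(F)c3F)cc2)[n:7]1>>C[C:6]#[N+:7][N-:5]c1ccc(-c2c(F)c(F)c(F)c(F)c2F)cc1.[N:2]#[N:8]` are C6-N2 and N5-N8, and no bond forms between atoms that were apart. I read the left side as a tetrazole: a five-membered ring of one carbon and four nitrogens. Going round it, C6 is joined to N2, N2 to N8, N8 to N5, N5 to N7 and N7 back to C6. C6 carries a methyl group. N5 carries a benzene ring, and that ring holds a pentafluorophenyl group para to N5. Fluorine stands on all five free positions of the outer ring, and the inner ring has hydrogen on its four free positions.

Cut C6-N2 and N5-N8 and the ring comes apart into two fragments. One fragment is just N2 and N8, which leave as a molecule of dinitrogen, `[N:2]#[N:8]`. In the ring, N2 also had C6 as a neighbour and N8 also had N5; in the product each has only the other, and N8-N2 is drawn as a triple bond. The other fragment keeps C6, N7 and N5 as a chain, with the methyl group still on C6 and the aryl group still on N5: `C[C:6]#[N+:7][N-:5]c1ccc(-c2c(F)c(F)c(F)c(F)c2F)cc1`. There C6-N7 is drawn as a triple bond, N7 carries a formal positive charge and N5 a formal negative charge, and that makes this product a nitrile imine. N7 keeps both its neighbours, C6 and N5. Of the four ring nitrogens, two leave and two stay. One molecule has become two, and nothing has come in from outside. The practical question for anyone holding this tetrazole is how high the pass is on the way to those two fragments.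

Energies are electronic, at B3LYP-D3(BJ)/def2-SVP; the barrier is counted from the minimum at the reactant end of the path; each number in a solvent rests on single points at the gas-phase geometries and is set against the gas phase; 0.5 kcal/mol or less counts as about the same. The calculation gives this loss of dinitrogen a barrier of 38.1 kcal/mol in the gas phase. The conductor-like model raises the barrier by 0.9 kcal/mol in acetonitrile and raises it by 0.6 kcal/mol in toluene. SMD raises the barrier by 1.7 kcal/mol in acetonitrile and raises it by 1.3 kcal/mol in toluene. The two continuum models part most for acetonitrile: SMD gives a barrier 0.8 kcal/mol higher than the conductor-like model. Charges are IAO charges. The labelled atoms are the five ring atoms of the tetrazole as drawn, C6, N2, N8, N5 and N7, and at them C6-N2 and N5-N8 break and C6-N7 and N8-N2 gain bond order. The labelled atoms bear 0.50 e less charge, whatever its sign, at the transition state than at the reactant end of the path. Of every 100 steps computed alike whose labelled atoms bear over 0.10 e less charge, signs aside, at the transition state, acetonitrile in the conductor-like model lowers the barrier in 31, leaves it about the same in 35 and raises it in 34: this step is one of the 34 with the higher barrier; in SMD acetonitrile raises this step's barrier.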